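`c1csc(/[CH:5]=[CH:1]/[CH:6]=[CH2:8])c1.C[N:3]=[O:4]>>C[N:3]1[C@@H:5](c2cccs2)[CH:1]=[CH:6][CH2:8][O:4]1`

`[CH2:5]=[CH:1][CH:6]=[CH2:8].C[N:3]=[O:4]>>C[N:3]1[CH2:5][CH:1]=[CH:6][CH2:8][O:4]1`

The two reactions drawn here belong to one class: read from left to right, each is a hetero-Diels-Alder reaction of a diene with a heterodienophile.

The single change between the two structures is the group on C5: the 2-thienyl member carries a thiophene ring there, joined through the ring carbon next to sulfur, and the hydrogen member carries a hydrogen atom. C5 is a terminal carbon of the diene and gains a bond in the reaction, so the changed group sits directly on a reacting atom. The diene of the hydrogen member is butadiene; that of the 2-thienyl member is butadiene bearing the thiophene ring, with a trans double bond between C5 and C1. In both members the diene chain runs C5, C1, C6, C8. The partner in both is nitrosomethane, with a methyl group on N3 and a double bond between N3 and O4. Two bonds form, C5-N3 and C8-O4. C5-C1, C6-C8 and N3-O4 each drop to a single bond, and C1-C6 rises to a double bond. Each product is a six-membered ring of N3, C5, C1, C6, C8 and O4, with the methyl group on N3. In the product of the 2-thienyl member, C5 is a stereocentre bearing the thiophene ring, drawn as one enantiomer; in that of the hydrogen member, C5 is a methylene carbon.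

Electronic energy and the gas phase hold for every barrier here; either member's barrier starts from the separated molecules; a gap is called only where it is larger than 1.0 kcal/mol; the energies at both levels rest on the geometries optimised at B3LYP-D3(BJ)/def2-SVP. The members are compared by their exo transition states, and the endo ones are left out.

At B3LYP-D3(BJ)/def2-SVP one finds a barrier of 13.9 kcal/mol for the 2-thienyl member and of 11.6 kcal/mol for the hydrogen member; the hydrogen member's is the lower by 2.3 kcal/mol.

The barriers at ωB97M-V/def2-TZVP are 22.2 kcal/mol for the 2-thienyl member and 21.9 kcal/mol for the hydrogen member: the two lie 0.3 kcal/mol apart, too close to call.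

Going from B3LYP-D3(BJ)/def2-SVP to ωB97M-V/def2-TZVP, the barrier of the 2-thienyl member moves by +8.3 kcal/mol, that of the hydrogen member by +10.3 kcal/mol; with its sign, as the hydrogen member's barrier less the 2-thienyl member's, the gap reads -2.3 kcal/mol and then -0.3 kcal/mol: a move of 2.0 kcal/mol.

Taking the counted pairs of the class together, 509 pairs of 516 reactions, 5.1 kcal/mol is the median size of a barrier's move and 0.5 kcal/mol that of a gap's; eight of ten gaps move by 0.9 kcal/mol or less; of the 357 pairs whose gap is called at B3LYP-D3(BJ)/def2-SVP, the order is kept at ωB97M-V/def2-TZVP by 331, turned round by 1 and too close to call for 25; the count holds this pair too.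

Where a further pair of the class comes in, the gap at B3LYP-D3(BJ)/def2-SVP stands for the gap at ωB97M-V/def2-TZVP, give or take 0.9 kcal/mol in eight cases of ten; a single barrier is another matter: its median move, 5.1 kcal/mol, is at least twice the gap's, 0.5 kcal/mol; the 0.9 kcal/mol comes from the spread of the gaps' moves and holds nothing of the error of either level.

Worked on this pair: a move of 2.0 kcal/mol, beyond the 0.9 kcal/mol that eight of ten keep; the hydrogen member has the lower barrier at B3LYP-D3(BJ)/def2-SVP; at ωB97M-V/def2-TZVP the two are too close to call.

How often such an estimate holds was counted on some computed cases of the class; for further cases it may hold less often.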